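Let's begin with what the drawing tells you: `Fc1cc(F)cc(C[C:3]#[CH:8])c1.C[B:4](Cl)[Cl:2]>>C[B:4](Cl)/[C:3](Cc1cc(F)cc(F)c1)=[CH:8]\[Cl:2]`. Look at the alkyne. C8 is its terminal carbon and carries one hydrogen. C3 carries a methylene group, and that methylene leads to a benzene ring with fluorine at the two positions meta to it. Now look at the boron compound. B4 carries a methyl group and two chlorines, and one of those chlorines is Cl2. Partner A is `[CH:8]#[C:3]Cc1cc(F)cc(F)c1`, which bears C3 and C8, and partner B is `C[B:4](Cl)[Cl:2]`, which bears Cl2 and B4.

As drawn, from left to right, this step is a haloboration of an alkyne, boron and the halogen adding to one side over four centres.

What has to change? Two bonds form, C3-B4 and C8-Cl2, and one breaks, B4-Cl2. In the product, C3 holds boron and the methylene group, while C8 holds Cl2 and its hydrogen. So Cl2 has to travel from boron across to the far alkyne carbon. That leaves you with some open questions. How long are these three bonds at the saddle point? Does the bond to boron come along in step with the bond to chlorine? Which partner gives up electrons? And how high is the climb?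

Take the geometry to begin with. The optimised saddle point has lengths of 1.73 Å for C3-B4 and 2.42 Å for C8-Cl2 and 1.97 Å for B4-Cl2 at the transition state. Compare the new bonds in the product: there the calculation has C3-B4 at 1.57 Å at the product end of the path and C8-Cl2 at 1.75 Å. The bond to the migrating chlorine starts out with B4-Cl2 at 1.77 Å at the reactant end of the path.

How far has each bond come? Let's put that in terms of electrons shared: by bond order is meant the Wiberg bond order in the IAO basis, by charge the IAO charge, at B3LYP-D3(BJ)/def2-SVP. C3-B4 has made 64% of its change in bond order at the transition state, while C8-Cl2 has made 25% of its change in bond order. And the bond being given up? B4-Cl2 has made 37% of its change in bond order. What about the sequence? Along the path C3-B4 changes before C8-Cl2, and along the path C8-Cl2 and B4-Cl2 change together. Is there an intermediate stop along the way? Along the path the bonds change in one stage, and the transition state is central.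

Which way does charge flow? Partner A has given up 0.28 e of charge at the transition state, and partner B has taken up 0.28 e of charge at the transition state.

Now for the energies: unless something else is named, barriers are counted from the separated molecules and given in electronic energy with zero-point energy, in the gas phase, at B3LYP-D3(BJ)/def2-TZVP//B3LYP-D3(BJ)/def2-SVP. How high is the climb, then? The calculation gives a 21.3 kcal/mol barrier at B3LYP-D3(BJ)/def2-TZVP//B3LYP-D3(BJ)/def2-SVP in the gas phase, in electronic energy with zero-point energy, above the separated molecules.

What does it cost to bend each partner into shape? You can split the climb at the smaller basis set: the 17.1 kcal/mol of electronic energy to distort partner A, the 27.9 kcal/mol of electronic energy to distort partner B and the electronic interaction energy of -28.5 kcal/mol between them add up to the barrier of 16.5 kcal/mol in electronic energy above the separated molecules at B3LYP-D3(BJ)/def2-SVP in the gas phase. Which partner pays the bigger bill? The electronic distortion energy of partner B at B3LYP-D3(BJ)/def2-SVP in the gas phase, 27.9 kcal/mol, is larger than that of partner A, 17.1 kcal/mol.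

And where does the step end, once both sides have relaxed? The path finishes with a -12.5 kcal/mol reaction energy at B3LYP-D3(BJ)/def2-TZVP//B3LYP-D3(BJ)/def2-SVP in the gas phase, in electronic energy with zero-point energy, between the separate, relaxed molecules of the two sides.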